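`C[N-:5][N+:6]#[C:3]C(F)(F)F.CS(=O)(=O)/[CH:8]=[CH:4]/C`

Two bonds have to be made, C3-C8 and N5-C4, and the multiple bonds C3-N6 and C8-C4 have to give up one bond each, in `C[N-:5][N+:6]#[C:3]C(F)(F)F.CS(=O)(=O)/[CH:8]=[CH:4]/C>>CS(=O)(=O)[C@@H:8]1[C:3](C(F)(F)F)=[N:6][N:5](C)[C@H:4]1C`. As drawn, from left to right, this step is a 1,3-dipolar cycloaddition of a nitrile imine to an alkene.

What is the first molecule on the left? It is `C[N-:5][N+:6]#[C:3]C(F)(F)F`, an open chain. A methyl group sits on N5, N5 is joined to N6, N6 is triple-bonded to C3, and C3 bears a trifluoromethyl group. N5 carries the formal negative charge and N6 the formal positive one.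

What is its partner? It is `CS(=O)(=O)/[CH:8]=[CH:4]/C`, an alkene with a double bond between C8 and C4. C8 bears a methylsulfonyl group and one hydrogen; C4 bears a methyl group and one hydrogen. The methylsulfonyl and methyl groups stand trans across the double bond as drawn.

What stands on the right? It is one molecule, `CS(=O)(=O)[C@@H:8]1[C:3](C(F)(F)F)=[N:6][N:5](C)[C@H:4]1C`, with no formal charges. It holds a ring of five atoms, which runs from C3 to C8, on to C4, N5 and N6, and back to C3.

What has become of the multiple bonds? C3-N6 drops to a double bond, and C8-C4 drops to a single bond.

What does each ring atom carry in the product? C3 bears the trifluoromethyl group, and N5 bears its methyl group. C8 and C4 are stereocentres, and the drawing fixes the configuration of each. C8 holds the methylsulfonyl group and one hydrogen, and C4 holds the methyl group and one hydrogen.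

The geometries come from B3LYP-D3(BJ)/def2-SVP and stay the same at both levels; the energies are electronic, in the gas phase; a reaction energy is the difference between the separate, relaxed molecules of the two sides. This step's reaction energy reads -74.0 kcal/mol at B3LYP-D3(BJ)/def2-SVP and -61.8 kcal/mol at B3LYP-D3(BJ)/def2-TZVP; that is a shift of +12.2 kcal/mol. Within the class, over 323 counted steps, the shift has its median at +6.8 kcal/mol; +5.8 kcal/mol to +9.1 kcal/mol holds eight of ten; this step, one of those counted, lies over that span. Given a further step of the class, the estimate of the reaction energy at B3LYP-D3(BJ)/def2-TZVP is the value at B3LYP-D3(BJ)/def2-SVP plus 6.8 kcal/mol; the margin is 2.3 kcal/mol (how far the span above reaches from its median); what the margin covers is the shift's spread among the counted steps, not the error of either level. For this step the rule yields -74.0 kcal/mol plus 6.8 kcal/mol, that is -67.2 kcal/mol; the calculation at B3LYP-D3(BJ)/def2-TZVP has -61.8 kcal/mol, 5.4 kcal/mol away, outside the margin. B3LYP-D3(BJ)/def2-TZVP puts this step's reaction energy too high: on the same geometries ωB97M-V/def2-TZVP gives -73.1 kcal/mol.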